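What happens at the ring carbon that carries the isocyano group in this compound, and how high is the barrier?

Let us start from the drawing, `c1cc(-c2cc[c:4]([N+:7]#[C-:9])cc2)co1>>c1cc(-c2cc[c:4]([C:9]#[N:7])cc2)co1`. Take the left side and read outward from C4. C4 is a carbon of a six-membered carbon ring, and its two ring neighbours each carry a hydrogen. Across the ring from C4, at the para position, stands a furan ring, joined through a carbon that lies one atom away from the furan oxygen. On C4 itself stands the isocyano group: C4 is bonded to N7, N7 is triple-bonded to C9, and C9 is the end of the chain, with nothing further attached. As drawn, N7 bears a positive formal charge and C9 a negative one.

Now read the right side. The six-membered ring and the furan ring are drawn as they were, still para to each other. C4 is now bonded to C9, and C9 is triple-bonded to N7, which stands at the end of the chain. That is a cyano group, and neither of its atoms carries a formal charge. Count the atoms on each side and you find the same ones, so the two structures are isomers. What differs is the order of the two atoms in the chain.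

Which bonds have to change? C4-C9 forms and C4-N7 breaks. That is the whole list: one bond formed and one broken, both at C4. The triple bond inside the group appears on both sides of the arrow. The furan ring holds none of the changing bonds, and neither do the other atoms of the six-membered ring. What remains is the height of the barrier between these two structures.

No structure was relaxed in a solvent: each number there rests on single points at the gas-phase geometries and is set against the gas phase; energies are electronic, at B3LYP-D3(BJ)/def2-SVP, the barrier counted from the minimum at the reactant end of the path; 0.5 kcal/mol or less counts as about the same. The calculation gives this step a barrier of 41.9 kcal/mol in the gas phase. In acetonitrile the conductor-like model raises the barrier by 0.1 kcal/mol and SMD lowers it by 0.7 kcal/mol: the first counts as about the same as in the gas phase. In toluene the conductor-like model leaves the barrier unchanged to the tenth of a kcal/mol and SMD lowers it by 0.4 kcal/mol: both count as about the same as in the gas phase. In the conductor-like model the barrier comes out about the same in acetonitrile and in toluene: 0.1 kcal/mol apart. The charges are IAO charges. As drawn, the labelled atoms are C4 on the carbon ring, N7 the nitrogen and C9 the carbon of the isocyano group, and at them C4-C9 forms and C4-N7 breaks. Signs aside, the labelled atoms bear about as much charge at the transition state as at the reactant end of the path: within 0.10 e. In every 100 of the 8,461 steps computed alike whose labelled atoms bear about as much charge, signs aside, at the transition state, within 0.10 e, acetonitrile in the conductor-like model lowers the barrier in 54, raises it in 13 and leaves it about the same in 33: this step belongs to the 33 with about the same barrier; in SMD acetonitrile lowers this step's barrier.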